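On the pyrone, one reacting carbon bears a methyl group and is bonded to the ring carbonyl carbon, and another is bonded to the ring oxygen; on the alkyne, one reacting carbon bears a methylthio group: `C[c:5]1c(=O)o[cH:8][cH:3][cH:6]1.CS[C:7]#[CH:1]>>CS[C:7]1=[CH:1][C@@H:8]2OC(=O)[C@@:5]1(C)[CH:6]=[CH:3]2`. As drawn, from left to right, this step is a Diels-Alder reaction of a 2-pyrone with an alkyne.

Which atoms of the pyrone take part? The ring holds six atoms: C5, the carbonyl carbon, the ring oxygen, C8, C3 and C6. The four carbons C5, C6, C3 and C8 make up the diene, drawn with double bonds at C5-C6 and C3-C8. Its two ends are C5 and C8. C5 bears the methyl group, C8 bears a hydrogen, and C6 and C3 each bear a hydrogen.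

What does the alkyne bring? A triple bond joins C7 and C1. C7 bears the methylthio group through sulfur, and C1 bears a hydrogen. The two ends of the alkyne differ and the two ends of the diene differ, so two pairings can be drawn. The reaction as drawn has one of them: C7 pairs with C5, and C1 pairs with C8.

Which bonds change? Two bonds form: C5-C7 and C8-C1. C5-C6 drops to a single bond, C3-C8 drops to a single bond, and C6-C3 rises to a double bond. C7-C1, a triple bond in the alkyne, is a double bond in the product.

What is new in the product? It is bicyclic, with C5 and C8 as bridgeheads. Three bridges of two atoms each join them: C7 and C1, C6 and C3, and the carbonyl carbon with the ring oxygen. C5 is now a quaternary carbon, bearing the methyl group, the carbonyl carbon, C6 and C7. C8 bears its hydrogen, the ring oxygen, C3 and C1.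

Barriers from the separated molecules, in electronic energy, in the gas phase, on geometries optimised at B3LYP-D3(BJ)/def2-SVP. This step's barrier is 15.2 kcal/mol at B3LYP-D3(BJ)/def2-SVP and 23.1 kcal/mol at ωB97M-V/def2-TZVP: it moves by +7.9 kcal/mol. The class's own record, 163 steps computed alike: a median move of +4.7 kcal/mol, eight of ten from +4.0 kcal/mol to +7.1 kcal/mol: this step lies over the upper end of that span. Add the class's median to a barrier at B3LYP-D3(BJ)/def2-SVP: in eight of ten or more of these steps the sum lay within 2.4 kcal/mol of the barrier at ωB97M-V/def2-TZVP; on a next step of the class allow for as much. For this step the sum did not come within the allowance: 19.9 kcal/mol, 3.2 kcal/mol from its barrier at ωB97M-V/def2-TZVP; with nothing added the two barriers lie 7.9 kcal/mol apart; this step is itself among the 163 steps counted.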